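`C[C:9](N[NH:1][C:4](=O)O)=[O:8]`

Look at the ring of atoms in which the bonds change: N1, C4, O8 and C9. At the saddle point these four reacting atoms close up into a ring of four, and everything that happens in this step happens inside it.

Start from the structures. The reactant is `CC(=O)NNC(=O)O`, an open chain. With the labels on it reads `C[C:9](N[NH:1][C:4](=O)O)=[O:8]`. C9 is the acetyl carbon, it carries a methyl group and a double bond to O8, and it is bonded to a nitrogen. That nitrogen is bonded to N1, and N1 holds C4, the carbon of the carboxylic acid end.

Now the product, `C[C:9]1([O:8][C:4](=O)O)N[NH:1]1`. What has moved? The whole acid group has left nitrogen and now sits on oxygen. N1-C4 breaks. C4-O8 forms. N1-C9 forms as well. And C9-O8 drops to a single bond. You can see what the new link to N1 does to the skeleton: C9, its neighbouring nitrogen and N1 make a three-membered ring in the drawn product, with the methyl group and O8 both on C9.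

Where do the geometries come from? The saddle point and the minima on either side of it were optimised at B3LYP-D3(BJ)/def2-SVP, and each further level is a single point on those structures. You need one convention to read the energies: unless something else is named, an energy here is an electronic energy at B3LYP-D3(BJ)/def2-SVP in the gas phase, and a barrier is counted from the minimum at the reactant end of the path.

Here are the questions to carry with you. How far does the barrier move when you leave the level of the geometries? Which way does it move each time? And how high is it in the end?

Take the shifts one level at a time, beginning with the closest relative by name. In the calculation, going from B3LYP-D3(BJ)/def2-SVP to B3LYP/def2-SVP//B3LYP-D3(BJ)/def2-SVP, in electronic energy in the gas phase, moves the barrier, counted from the minimum at the reactant end of the path, by 0.1 kcal/mol, which counts as about the same.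

Next you change to another level altogether. Here going from B3LYP-D3(BJ)/def2-SVP to M06-2X/def2-TZVP//B3LYP-D3(BJ)/def2-SVP, in electronic energy in the gas phase, lowers the barrier, counted from the minimum at the reactant end of the path, by 6.0 kcal/mol.

One level is left. For this last one, going from B3LYP-D3(BJ)/def2-SVP to ωB97M-V/def2-TZVP//B3LYP-D3(BJ)/def2-SVP, in electronic energy in the gas phase, lowers the barrier, counted from the minimum at the reactant end of the path, by 6.1 kcal/mol.

So how high is the climb itself at each of these levels? Keep the order you have just walked through, and read the computed values side by side: with the saddle point and the minima on both sides kept as optimised at B3LYP-D3(BJ)/def2-SVP, the barrier in electronic energy above the minimum at the reactant end of the path in the gas phase comes to 77.5 kcal/mol at B3LYP-D3(BJ)/def2-SVP, 77.4 kcal/mol at B3LYP/def2-SVP, 71.6 kcal/mol at M06-2X/def2-TZVP and 71.5 kcal/mol at ωB97M-V/def2-TZVP.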